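`CC(=O)OC[SiH2:8][N:5](C)[C:1](C)=[O:3]`

Before any numbers, I look at what hangs on each atom. Si8 carries two hydrogens and a methylene group, and that methylene group is tied to the oxygen of an ester group. Si8 is also bonded to N5. N5 carries a methyl group and is bonded to C1. C1 carries another methyl group and has a double bond to O3. The reaction as drawn is `CC(=O)OC[SiH2:8][N:5](C)[C:1](C)=[O:3]>>CC(=O)OC[SiH2:8][O:3]/[C:1](C)=[N:5]/C`. As drawn, from left to right, this step is a 1,3-shift of a silyl group from nitrogen to oxygen. On the right-hand side, Si8 sits on O3, and N5 keeps its methyl group. Reading the two drawings side by side, Si8-O3 forms and Si8-N5 breaks, N5-C1 rises to a double bond and C1-O3 drops to a single bond.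

The forecaster reasoned that silicon would tolerate an expanded coordination with the old and new bonds partly present at once, so the step should need no intermediate and should run in one stage. The forecaster judged that the ester group would make silicon more electrophilic, and that silicon's affinity for oxygen would draw O3 in, so Si8-O3 should develop before Si8-N5 lets go. The forecaster assumed that the product would lie above the reactant, so the transition state should be late. The forecaster judged that the four-membered geometry would push the barrier up and that silicon's tolerance for expanded coordination would hold it down.

Now to the calculation. Here the level is B3LYP-D3(BJ)/def2-SVP in the gas phase, energies are told in electronic energy and a barrier is measured from the minimum at the reactant end of the path, save where something else is named. The charges are IAO charges and the bond orders are of Wiberg's kind, in the IAO basis.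

Take the two silicon bonds, Si8-O3 and Si8-N5. The point at 3% of the stretch of the path in which the bonds change has an electronic energy at B3LYP-D3(BJ)/def2-SVP in the gas phase of 8.3 kcal/mol above the minimum at the reactant end of the path, with 2.42 Å for Si8-O3 (bond order 0.12), 1.83 Å for Si8-N5 (0.72).

Where does the transition state lie? The transition state lies at 38% of the stretch of the path in which the bonds change. How high is it? The calculation gives a 14.5 kcal/mol barrier above the minimum at the reactant end of the path, in electronic energy at ωB97M-V/def2-TZVP//B3LYP-D3(BJ)/def2-SVP in the gas phase. The path itself has a 16.8 kcal/mol barrier above the minimum at the reactant end of the path, in electronic energy at B3LYP-D3(BJ)/def2-SVP in the gas phase. The blind forecast of 28.0 kcal/mol for the barrier in electronic energy above the minimum at the reactant end of the path at B3LYP-D3(BJ)/def2-SVP in the gas phase turned out 11.2 kcal/mol too high. The blind forecast that the transition state would be late does not hold: the two forming and breaking bonds have made 45% of their change in bond order at the transition state, on average: by that measure (under 40% early, over 60% late) it is central; where it lies on the way, in per cent of the stretch, is another measure.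

Do Si8-O3 and Si8-N5 change together or one after the other? The blind forecast that Si8-O3 would change before Si8-N5 along the path holds: along the path Si8-O3 changes before Si8-N5. Si8-O3 has made half of its change by 34% of the stretch of the path in which the bonds change, and Si8-N5 has made half of its change by 50% of that stretch.

The atoms to watch at the next point are again Si8, O3 and N5. The point at 50% of the stretch of the path in which the bonds change has an electronic energy at B3LYP-D3(BJ)/def2-SVP in the gas phase of 15.7 kcal/mol above the minimum at the reactant end of the path, with 1.90 Å for Si8-O3 (bond order 0.50), 2.06 Å for Si8-N5 (0.39). From the point at 50% of that stretch the energy has 11.1 kcal/mol yet to fall to the minimum at the product end of the path. The step has a reaction energy of 4.6 kcal/mol between the minima at the two ends of the path, in electronic energy at B3LYP-D3(BJ)/def2-SVP in the gas phase. The blind forecast that the path would run in one stage holds: the path has a single stage.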